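`C/[N:5]=[C:2](\c1ccccc1F)[O:8][c:9]1ccccc1`

C9-N5 forms and C9-O8 breaks, and the drawing is `C/[N:5]=[C:2](\c1ccccc1F)[O:8][c:9]1ccccc1>>C[N:5]([C:2](c1ccccc1F)=[O:8])[c:9]1ccccc1`. As drawn, from left to right, this step is a Chapman rearrangement.

The left side is one molecule, an aryl imidate. Its central unit is a carbon-nitrogen double bond, C2-N5, and O8 links C2 to a phenyl ring through the ring carbon C9. The right side is also one molecule, a tertiary amide, in which O8 is the carbonyl oxygen on C2 and the phenyl ring is attached to N5 through C9. Every atom on the left appears again on the right.

C9 and N5 are the two ends of the chain C9, O8, C2, N5, so the new bond joins two atoms of the same molecule. C2-N5 drops to a single bond, and O8-C2 rises to a double bond.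

N5 carries a methyl group and has two neighbours in the imidate and three in the amide. O8 has two neighbours in the imidate and one in the amide. C9 carries no substituent beyond its bond to the heteroatom, and the phenyl ring it belongs to has none either. The other aromatic ring, the one on C2, has a fluorine atom on the ring carbon beside the point of attachment.

Geometries, harmonic frequencies and energies are all computed at B3LYP-D3(BJ)/def2-SVP in the gas phase; the class is one in which one molecule becomes another; each reaction energy is the difference between the reactant and the product, each at its lowest located minimum: what the product side has, less what the reactant side has; 298.15 K, every species an ideal gas at 1 atm. The correction of this step is +1.0 kcal/mol: its reaction energy is -22.0 kcal/mol in electronic energy and -21.0 kcal/mol in free energy. The entropy term alone comes to +0.4 kcal/mol: as many molecules leave as entered, and what changes is mostly vibration; the remaining +0.6 kcal/mol of the correction comes from zero-point energy and thermal enthalpy. Across all classes, over 14,077 computed steps in which one molecule becomes another (none larger than 26 non-hydrogen atoms), 0.0 kcal/mol is the median correction, and from -1.7 kcal/mol to +2.8 kcal/mol lie four in five; where no class is known, nothing is added to the electronic reaction energy; keep a margin of 2.8 kcal/mol. The 151 steps counted for this class have their median correction at +1.0 kcal/mol, and four in five of the corrections lie between +0.4 kcal/mol and +1.9 kcal/mol; this step lies inside that range. The reaction energy in free energy of a further step of this class is estimated by its electronic reaction energy plus 1.0 kcal/mol, the margin being 0.9 kcal/mol, as far as that range reaches from the median; both margins are on the correction between the two kinds of energy, neither on the level's own error. Worked on this step, the rule by the count of molecules keeps -22.0 kcal/mol; computed: -21.0 kcal/mol; 1.0 kcal/mol apart, inside the count's margin of 2.8 kcal/mol. With the class's median, -22.0 kcal/mol plus 1.0 kcal/mol, the estimate for this step, -21.0 kcal/mol, meets the computed value to the tenth; here the class's rule comes nearer.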